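Diazomethane, `[CH2:4]=[N+:6]=[N-:5]`, has a carbon end and a nitrogen end. C4 bears two hydrogens and is joined to the central N6, which carries the formal positive charge, while N5 stands at the terminus with the formal negative charge. The alkyne `Fc1cc(F)cc(C[C:2]#[CH:9])c1` has two unlike carbons. C9 bears one hydrogen, whereas C2 bears a methylene group, and that methylene links the triple bond to a phenyl ring with two fluorines. The question is which end of the dipole meets which alkyne carbon.

On the substituted carbon at carbon path, `[CH2:4]=[N+:6]=[N-:5].Fc1cc(F)cc(C[C:2]#[CH:9])c1>>Fc1cc(F)cc(C[C:2]2=[CH:9][N:5]=[N:6][CH2:4]2)c1`, C4-C2 and N5-C9 form, and the product `Fc1cc(F)cc(C[C:2]2=[CH:9][N:5]=[N:6][CH2:4]2)c1` holds C2 next to C4. On the substituted carbon at nitrogen path, `[CH2:4]=[N+:6]=[N-:5].Fc1cc(F)cc(C[C:2]#[CH:9])c1>>Fc1cc(F)cc(C[C:2]2=[CH:9][CH2:4][N:6]=[N:5]2)c1`, C4-C9 and N5-C2 form, and the product `Fc1cc(F)cc(C[C:2]2=[CH:9][CH2:4][N:6]=[N:5]2)c1` holds C2 next to N5. Both product rings have five atoms, with a double bond between C2 and C9 and another between N5 and N6.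

From these structures the forecaster reasoned that C4 would be the nucleophilic end of the dipole. The forecaster thought that C9 would carry the larger coefficient in the lowest unoccupied orbital of the alkyne. Orbital matching should then pair C4 with C9 and N5 with C2. The forecaster argued that the group on C2 would suffer repulsion beside the carbon end of the dipole. The nitrogen end was thought to approach C2 with a small penalty. The forecaster expected that the substituted carbon at nitrogen path would have the lower barrier.

Now the barriers. Energies are given in electronic energy at ωB97M-V/def2-TZVP//B3LYP-D3(BJ)/def2-SVP in the gas phase and a barrier is counted from the separated molecules, unless something else is named. The blind forecast that the substituted carbon at nitrogen path would have the lower barrier does not hold: the barrier in electronic energy above the separated molecules at ωB97M-V/def2-TZVP//B3LYP-D3(BJ)/def2-SVP in the gas phase on the substituted carbon at nitrogen path, 16.7 kcal/mol, and that on the substituted carbon at carbon path, 16.7 kcal/mol, are about the same.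

The two transition states can now be set side by side. At both, the reacting atoms form a ring of five atoms. The bond orders are of Wiberg's kind, in the IAO basis, at B3LYP-D3(BJ)/def2-SVP. One saddle point shows lengths of 2.23 Å for C4-C2 and 2.33 Å for N5-C9 at the transition state of the substituted carbon at carbon path. C4-C2 has made 31% of its change in bond order, and N5-C9 has made 23% of its change in bond order. The other saddle point shows lengths of 2.24 Å for C4-C9 and 2.38 Å for N5-C2 at the transition state of the substituted carbon at nitrogen path. C4-C9 has made 30% of its change in bond order, and N5-C2 has made 21% of its change in bond order. On where these structures stand along the reaction coordinate, the transition state is early in both paths.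

Returning to the heights of the two saddle points, the barrier in electronic energy above the separated molecules at ωB97M-V/def2-TZVP//B3LYP-D3(BJ)/def2-SVP in the gas phase of the substituted carbon at carbon path and that of the substituted carbon at nitrogen path lie 0.0 kcal/mol apart, which counts as about the same. For the fork itself, the substituted carbon at nitrogen path and the substituted carbon at carbon path lie too close to name a winner. A second pair of barriers stands beside these, and the barrier in electronic energy above the separated molecules at B3LYP-D3(BJ)/def2-SVP in the gas phase on the substituted carbon at nitrogen path, 13.3 kcal/mol, and that on the substituted carbon at carbon path, 13.3 kcal/mol, are about the same. Past the saddle points lie the two products, and the reaction energy in electronic energy between the separate, relaxed molecules of the two sides at ωB97M-V/def2-TZVP//B3LYP-D3(BJ)/def2-SVP in the gas phase on the substituted carbon at nitrogen path, -58.5 kcal/mol, is lower than that on the substituted carbon at carbon path, -56.4 kcal/mol.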